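In `C[C:6]#[N+:9][CH2-:1].C1CC1[N:5]=[CH2:7]>>C[C:6]1=[N:9][CH2:1][N:5](C2CC2)[CH2:7]1`, which bonds have to be made and broken, and what does the calculation give for the barrier of this step and for a next step of its class? As drawn, from left to right, this step is a 1,3-dipolar cycloaddition of a nitrile ylide to an imine. C6-C7 and C1-N5 have to be made, and no bond has to be broken outright, while C7-N5 drops to a single bond. In the nitrile ylide `[CH2-:1][N+:9]#[C:6]C`, C6 carries a methyl group and a triple bond to N9, N9 carries the formal positive charge, and C1 is a methylene end with the formal negative charge. The imine `[CH2:7]=[N:5]C1CC1` has a methylene end at C7, and N5 carries a cyclopropyl group. The new ring in `C[C:6]1=[N:9][CH2:1][N:5](C2CC2)[CH2:7]1` has five members and no formal charge; C6 bears a double bond to N9, and N5 is now bonded to three carbons. The geometries come from B3LYP-D3(BJ)/def2-SVP; the barriers, electronic energies in the gas phase, count from the separated molecules. From B3LYP/def2-SVP to B3LYP-D3(BJ)/def2-SVP this step's barrier goes from 12.4 kcal/mol to 5.0 kcal/mol: by -7.4 kcal/mol. In its class, 30 steps computed alike, the same change comes to -7.0 kcal/mol in the median and to between -8.2 kcal/mol and -6.1 kcal/mol in eight of ten: this step lies inside that span. What carries over to a next step computed alike is the barrier at B3LYP/def2-SVP plus the class's median, with an allowance of 1.2 kcal/mol, as an estimate of the barrier at B3LYP-D3(BJ)/def2-SVP: of the steps counted, eight of ten or more bear that out. With nothing added this step's barriers at B3LYP/def2-SVP and at B3LYP-D3(BJ)/def2-SVP lie 7.4 kcal/mol apart; adding the median gives 5.4 kcal/mol and leaves 0.4 kcal/mol: within the allowance. This step is itself among the 30 steps counted.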